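`C[CH:8]=[O:5].C[C:1](N)=[CH2:4]`

A methyl group and a hydrogen sit on the carbonyl carbon C8, a methyl group and an amino group on the alkene carbon C1, and two hydrogens on the alkene end C4 in the reaction `C[CH:8]=[O:5].C[C:1](N)=[CH2:4]>>C[CH:8]1[O:5][C:1](C)(N)[CH2:4]1`.

In this step a carbon-carbon bond forms, a carbon-oxygen bond forms, a carbon-carbon double bond becomes a single bond and a carbon-oxygen double bond becomes a single bond; the steps of its class, steps that start from two molecules, taken from a public data set and computed anew, all share this pattern of bonds between the same elements. In the steps of one class the same bonds change and the same ones share an atom; the members have at most 10 non-hydrogen atoms.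

What are the two molecules? One is acetaldehyde, with its carbonyl double bond between C8 and O5. The other is an enamine, whose double bond joins C1 to the methylene end C4.

Which bonds change, and between which atoms? Two bonds form: C4-C8 forms between the methylene end and the carbonyl carbon, and C1-O5 forms between the amino-bearing carbon and the carbonyl oxygen. C1-C4 drops to a single bond, and C8-O5 drops to a single bond. At the saddle point the reacting atoms C1, C4, C8 and O5 form a ring of four atoms.

What is new in the product? It is an oxetane. C1 now carries O5 and C4 beside its methyl and amino groups; C8 carries O5 and C4 beside its methyl group and hydrogen; C4 is a ring methylene, and O5 is a ring oxygen.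

Gas phase, electronic energies, barriers from the separated molecules; the geometries come from B3LYP-D3(BJ)/def2-SVP.

The barrier of this step: 25.2 kcal/mol at B3LYP-D3(BJ)/def2-SVP; 26.7 kcal/mol at ωB97M-V/def2-TZVP; the move, +1.5 kcal/mol. The 193 steps of its class computed alike show +1.0 kcal/mol in the median for that change, eight of ten between -0.5 kcal/mol and +3.1 kcal/mol: this step lies inside that span. The class's median move, +1.0 kcal/mol, is smaller than the allowance, so it is the allowance that counts; take the barrier at B3LYP-D3(BJ)/def2-SVP of a next step computed alike and add the median of its class; the barrier at ωB97M-V/def2-TZVP should lie within 2.1 kcal/mol of that: of the steps counted, eight of ten or more bear that out. With nothing added this step's barriers at B3LYP-D3(BJ)/def2-SVP and at ωB97M-V/def2-TZVP lie 1.5 kcal/mol apart; with the median added the sum reads 26.2 kcal/mol and misses by 0.5 kcal/mol: within the allowance. This step is one of the 193 steps counted.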